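The step in question is `O=[N+]([O-])c1cccc(/[CH:1]=[CH:8]/[O:4][CH2:7][CH:9]=[CH2:5])c1>>O=[N+]([O-])c1cccc([C@H:1]([CH2:5][CH:9]=[CH2:7])[CH:8]=[O:4])c1`. C1 carries the benzene ring, and the nitro group on that ring stands meta to C1. C8, at the other end of the carbon-carbon double bond, carries O4. O4 is joined through C7 to C9 and the terminal C5. As drawn, from left to right, this step is a Claisen-type [3,3]-sigmatropic rearrangement of an allyl vinyl or allyl aryl ether, sulfide or amine. C1-C5 forms and O4-C7 breaks. C8-O4 rises to a double bond and C7-C9 rises to a double bond. C1-C8 drops to a single bond and C9-C5 drops to a single bond. The product therefore holds on C1 the benzene ring, an aldehyde group and an allyl chain.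

The saddle point and the minima on both sides were optimised at B3LYP-D3(BJ)/def2-SVP, and every other level discussed here is a single point on those structures. At the saddle point the reacting atoms form a ring of six atoms, in a chair shape. How high is the barrier at the level of the geometry? What does each other level give on the same structures, and how far does each stand from the level of the geometry?

Unless something else is named, barriers are counted from the reactant at its lowest located minimum and given in electronic energy, in the gas phase, at B3LYP-D3(BJ)/def2-SVP. The calculation finds a barrier of 26.5 kcal/mol at B3LYP-D3(BJ)/def2-SVP in the gas phase, in electronic energy, above the reactant at its lowest located minimum. The same structures carry a barrier of 30.6 kcal/mol at B3LYP/def2-SVP//B3LYP-D3(BJ)/def2-SVP in the gas phase, in electronic energy, above the reactant at its lowest located minimum. Staying with this basis set, a change of functional brings a barrier of 29.4 kcal/mol at PBE0-D3(BJ)/def2-SVP//B3LYP-D3(BJ)/def2-SVP in the gas phase, in electronic energy, above the reactant at its lowest located minimum. A further change of functional brings a barrier of 33.3 kcal/mol at ωB97X-D/def2-SVP//B3LYP-D3(BJ)/def2-SVP in the gas phase, in electronic energy, above the reactant at its lowest located minimum. A change of basis set then brings a barrier of 30.7 kcal/mol at ωB97X-D/6-311+G(d,p)//B3LYP-D3(BJ)/def2-SVP in the gas phase, in electronic energy, above the reactant at its lowest located minimum.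

Now the reaction energies. Across the whole step, the optimised minima carry a -12.9 kcal/mol reaction energy at B3LYP-D3(BJ)/def2-SVP in the gas phase, in electronic energy, between the reactant and the product, each at its lowest located minimum. Beside it stands a -9.6 kcal/mol reaction energy at B3LYP/def2-SVP//B3LYP-D3(BJ)/def2-SVP in the gas phase, in electronic energy, between the reactant and the product, each at its lowest located minimum. The change of functional brings a -14.1 kcal/mol reaction energy at PBE0-D3(BJ)/def2-SVP//B3LYP-D3(BJ)/def2-SVP in the gas phase, in electronic energy, between the reactant and the product, each at its lowest located minimum. The further change of functional brings a -15.8 kcal/mol reaction energy at ωB97X-D/def2-SVP//B3LYP-D3(BJ)/def2-SVP in the gas phase, in electronic energy, between the reactant and the product, each at its lowest located minimum. The change of basis set then brings a -17.1 kcal/mol reaction energy at ωB97X-D/6-311+G(d,p)//B3LYP-D3(BJ)/def2-SVP in the gas phase, in electronic energy, between the reactant and the product, each at its lowest located minimum.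

What remains is the size of each shift in the barrier. The dispersion term is a part of the geometry's own level: at B3LYP-D3(BJ)/def2-SVP, in electronic energy, the D3(BJ) dispersion term lowers the barrier, counted from the reactant at its lowest located minimum, by 4.1 kcal/mol. Taking the levels in the same order, set against B3LYP-D3(BJ)/def2-SVP, PBE0-D3(BJ)/def2-SVP//B3LYP-D3(BJ)/def2-SVP raises the barrier, counted from the reactant at its lowest located minimum, by 2.9 kcal/mol; both barriers are in electronic energy in the gas phase. Next, set against B3LYP-D3(BJ)/def2-SVP, ωB97X-D/def2-SVP//B3LYP-D3(BJ)/def2-SVP raises the barrier, counted from the reactant at its lowest located minimum, by 6.8 kcal/mol; both barriers are in electronic energy in the gas phase. Finally, with the change of basis set, set against B3LYP-D3(BJ)/def2-SVP, ωB97X-D/6-311+G(d,p)//B3LYP-D3(BJ)/def2-SVP raises the barrier, counted from the reactant at its lowest located minimum, by 4.2 kcal/mol; both barriers are in electronic energy in the gas phase.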